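You ask what sits next to the copper in this step and what it does to the aryl bromide. Here is the step: `c1ccc2c(c1)N=C(c1cc[c:3]([Br:6])cc1)CS2.[Cu:4]<-1([N:7]2C(CCC2)=[O:2])<-[NH:1](CC[NH:5]1C)C>>[Cu:4]<-1([Br:6])(<-[NH:1](C)CC[NH:5]1C)([c:3]1ccc(cc1)C1CSc2ccccc2N=1)[N:7]1CCCC1=[O:2]`. OrbMol v2 (a neural network potential) produced both geometries and energies. The ligands of Cu4 at the start include dimethylethylenediamine and a deprotonated pyrrolidinone. The diamine holds Cu4 through its nitrogens, which carry H1 and H5 and a methyl group each, and the pyrrolidinone ring holds it through N7, with O2 as the carbonyl oxygen of that ring. The aryl ring bears Br6 on C3, and across that ring sits a benzothiazine unit joined through its imine carbon. The two drawn molecules form a single complex at the start, and at the start the aryl halide lies beside the complex and is not bound to Cu4, so the barrier holds its whole approach. What happens here is the cleavage of an aryl-halogen bond at a neutral copper complex, an oxidative addition. In the drawing Cu4-C3 and Cu4-Br6 form, and C3-Br6 breaks.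

The forecaster was given the drawing, the kind of step, the method and a note on the starting form, but no number. The forecaster read Cu4 as a low-coordinate, electron-rich centre with a filled d shell, fed by the anionic pyrrolidinone and further by the neutral diamine. It judged that about as favourable as this metal gets, yet it reasoned that reaching the trivalent state stayed costly, for copper holds its d electrons tightly. The forecaster reasoned that the aryl ring helped a little: its imine-bearing substituent withdrew electrons and steadied the charge building at C3 as Cu4 donated into the antibonding orbital of C3-Br6, and the carbon-bromine bond was fairly weak. Against this it set a start held together by dispersion and an isolated complex with nothing around it to support a polar three-centred saddle point, and it expected a substantial barrier. The crowded five-coordinate copper at the end gained its new bonds, but the forecaster judged that they did not fully repay the broken bond and the lost d shell stability, leaving the step uphill. It pictured a fairly late saddle point, with the new bond to C3 almost made and C3-Br6 stretched well past its usual length.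

OrbMol v2 was fitted to ωB97M-V/def2-TZVPD; a small network taught at this level on similar steps corrected its electronic energies. The electronic energies hold no zero-point energy. All three points were computed with paired spins, as a singlet. Barriers count from the starting form, as gas-phase electronic energy. The path passes through a saddle point 17.4 kcal/mol above the start. The barrier counts from a single conformer and arrangement of the partners, and a lower one is not ruled out. The guess for the barrier, 27.0 kcal/mol, came out 9.6 kcal/mol too high. The second minimum sits 7.5 kcal/mol above the first, and the path carries a return barrier of 9.9 kcal/mol. On the end minus the start the forecaster said 9.0 kcal/mol, which is 1.5 kcal/mol too high.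

Now take the atoms of the changing bonds. C3-Br6 reads 2.27 Å at the saddle, against 1.90 Å at the start and 3.04 Å at the end. For C3-Br6 at the transition state the guess, 2.27 Å, equals what was computed. Cu4-C3 goes from 2.01 Å in the transition structure to 1.90 Å at the end, and the guess for Cu4-C3 at the saddle, 1.97 Å, came out 0.04 Å too short. Cu4-Br6 is 2.35 Å both at the saddle point and at the end. Around the metal, the angle C3-Cu4-Br6 is 62° at the saddle and 91° at the end, and at the saddle point the angle N7-Cu4-C3 is 93°, at the end 83°. Cu4-N7 goes from 1.98 Å at the saddle point to 1.91 Å at the end. Finally, follow the carbonyl oxygen and the amine hydrogens. At the start H1···O2 is 1.9 Å, at the transition state 1.9 Å, at the end 2.5 Å. H5···O2 is 4.2 Å in the transition state, against 4.9 Å at the start and 2.1 Å at the end. At the end of this step one nitrogen of the chelating ligand is held only loosely by copper.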